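The bonds to be made and broken are read from the labelled reaction `CC(C)[C:4]1([Se@@:1](C)=[O:5])CC[CH2:7]1>>CC(C)[C:4]1=[CH:7]CC1.C[Se:1][OH:5]`. As drawn, from left to right, this step is a selenoxide syn elimination. Two bonds break and one forms: H7-C7 breaks, C4-Se1 breaks, and H7-O5 forms. The reactant is a cyclobutane with a quaternary ring carbon, C4, which bears an isopropyl group and Se1 in addition to its two ring neighbours, C7 and a methylene carbon. Se1 carries a methyl group and a doubly bonded O5, and its configuration is defined in the drawing. C7 is a ring methylene, and H7 is one of its two hydrogens. The hydrocarbon product `CC(C)[C:4]1=[CH:7]CC1` is a cyclobutene: C7-C4 rises to a double bond, C4 now bears the isopropyl group as its only substituent outside the ring, and C7 bears one hydrogen. In the selenium product `C[Se:1][OH:5]`, O5 now bears the former H7 and is singly bonded to Se1. B3LYP-D3(BJ)/def2-SVP, gas phase, for energies, geometries and harmonic frequencies alike; in this class one molecule passes through the saddle point, and both barriers count from the reactant at its lowest located minimum. Zero-point energy is what a molecule's vibrations keep at absolute zero; a barrier takes in its change from starting point to saddle point. On this step a correction of -4.1 kcal/mol links the electronic barrier, 18.5 kcal/mol, to the barrier with zero-point energy, 14.4 kcal/mol. Counted over 158 of the class's steps, the correction has a median of -3.6 kcal/mol; the middle four fifths reach from -3.9 kcal/mol to -3.1 kcal/mol; the step told here lies under that range. The class's lesson for a further step: electronic barrier less 3.6 kcal/mol for the barrier with zero-point energy; a margin of 0.5 kcal/mol covered at least four in five counted steps. 18.5 kcal/mol less 3.6 kcal/mol leaves 14.9 kcal/mol; computed: 14.4 kcal/mol; the gap, 0.5 kcal/mol, lies inside the margin; the margin is the longer of that range's two sides from the median, so a step beyond the end nearer the median can still lie inside it. With the geometries unchanged, a better level, ωB97M-V/def2-TZVP, gives this step an electronic barrier of 26.7 kcal/mol.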